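Begin with what the forecaster had on the desk: two structures, the bonds that change, the level of theory, the medium and the questions to answer. It had no number from the calculation at all. You start in the same place, so look at the step as drawn: `CC[C:6](=O)[O:1]/[C:9](C)=[N:5]/C(C)C>>CC[C:6](=O)[N:5](C(C)C)[C:9](C)=[O:1]`.

As drawn, from left to right, this step is a Mumm rearrangement.

What can you read off the drawing? On the left, C6 is a carbonyl carbon that carries an ethyl group and is bonded to O1. O1 is bonded to C9, and C9 carries a methyl group and a double bond to N5. N5 bears the isopropyl group. On the right, N5 holds C6, C9 and the isopropyl group, and C9 has a double bond to O1. So N5-C6 forms and O1-C6 breaks. C9-O1 rises to a double bond and C9-N5 drops to a single bond. Follow the chain and you see that N5 is linked to C6 through C9 and O1.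

What would you do with that? The forecaster pictured a ring of N5, C9, O1 and C6 at the transition state. It pictured C6 as roughly tetrahedral and partly bonded to both O1 and N5.

Take the barrier next. The forecaster reasoned that closing this ring would cost energy, and that bending the reactant out of planarity would cost more. It thought the isopropyl group on N5 would raise the barrier somewhat. It judged the methyl group on C9 to be neutral. The forecaster concluded with one figure for the barrier and one length for each partial bond. It expected O1-C6 to be the shorter of the two. The ring should force the two partial bonds to be close in length, so the forecaster expected a central transition state.

Now turn to the calculation. The setting, unless another is named: electronic energy, ωB97M-V/def2-TZVP//B3LYP-D3(BJ)/def2-SVP, the gas phase, with a barrier measured from the minimum at the reactant end of the path.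

Where do the two ends of the path lie relative to each other? Here the step comes with a -14.2 kcal/mol reaction energy at ωB97M-V/def2-TZVP//B3LYP-D3(BJ)/def2-SVP in the gas phase, in electronic energy, between the minima at the two ends of the path.

And how high is the climb between them? The calculation has the step passing over a 17.1 kcal/mol barrier at ωB97M-V/def2-TZVP//B3LYP-D3(BJ)/def2-SVP in the gas phase, in electronic energy, above the minimum at the reactant end of the path. The blind forecast of 28.0 kcal/mol for the barrier in electronic energy above the minimum at the reactant end of the path at ωB97M-V/def2-TZVP//B3LYP-D3(BJ)/def2-SVP in the gas phase proved 10.9 kcal/mol too high.

Next, look at the bond that breaks. The path opens with an O1-C6 distance of 1.38 Å at the reactant end of the path and reaches an O1-C6 distance of 1.74 Å at the transition state. The forecast of 1.80 Å for O1-C6 proved 0.06 Å too long, which counts as a hit.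

What about the bond that forms? The optimised structure has an N5-C6 distance of 1.91 Å, and then comes an N5-C6 distance of 1.42 Å at the product end of the path. The blind forecast of 1.90 Å for N5-C6 at the transition state proved 0.01 Å too short, which counts as a hit.

Lengths are one measure, and you have two more to look at. The bond orders are of Wiberg's kind, in the IAO basis and the charges are IAO charges, at B3LYP-D3(BJ)/def2-SVP.

Start with the charges. The calculation has -0.33 e on O1 at the reactant end of the path and -0.44 e on O1 at the transition state. Beside these stand -0.33 e on N5 at the reactant end of the path and -0.29 e on N5 at the transition state. The carbonyl carbon has 0.53 e on C6 at the reactant end of the path and 0.50 e on C6 at the transition state.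

What do the bonds themselves look like at the saddle point? You find an N5-C6 bond order of 0.42 and an O1-C6 bond order of 0.49. Around C9 there are a C9-O1 bond order of 1.27 and a C9-N5 bond order of 1.57.

So how far along the path does that place the structure? N5-C6 stands at 39% of its change in bond order, and O1-C6 stands at 50% of its change in bond order. On average the two forming and breaking bonds stand at 44% of their change in bond order, with a synchronicity of 0.87 at the transition state. The blind forecast that the transition state would be central holds: the saddle point is central.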